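Let us start with what stands on the board. To fix names, partner A is `N#C[C:1]#[N+:3][O-:6]`, which bears C1, N3 and O6, and partner B is `C/[CH:2]=[CH:5]\C#N`, which bears C2 and C5. In partner A the carbon C1 carries a cyano group and is drawn with a triple bond to N3, which bears a formal positive charge; O6 hangs on N3 with a formal negative charge. In partner B the double bond C5-C2 has a cyano group on C5 and a methyl group on C2, on the same side. The product is a ring of five atoms as drawn. To get there, C1-C5 forms and O6-C2 forms. The triple bond C1-N3 drops to a double bond, and C5-C2 drops to a single bond.

What would we say with no computer at hand? The forecaster reasoned that cyano groups on both partners should leave the pair poorly complementary. It thought that the methyl group would help somewhat by pushing up the filled orbital of the alkene, and that the barrier should come out neither very small nor very large. On the geometry, the forecaster argued that the dipole carbon should carry the bigger orbital coefficient and the greater electrophilicity. It expected the carbon-carbon contact to be the tighter and more advanced of the two, with the carbon-oxygen contact trailing.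

Now the saddle point, where the reacting atoms form a ring of five atoms. The optimised structure has lengths of 2.24 Å for C1-C5 and 2.25 Å for O6-C2 at the transition state. For the carbon-carbon contact, the forecast of 2.15 Å for C1-C5 is 0.09 Å shorter than the calculated value and counts as a hit. The forecast of 2.40 Å for O6-C2 is 0.15 Å longer than the calculated value and counts as a hit.

How far has each bond come? A word on definitions: bond orders are Wiberg bond orders in the IAO basis and charges are IAO charges, at B3LYP-D3(BJ)/def2-SVP. In the calculation, the bond order of C1-C5 at the transition state, 0.28, and that of O6-C2, 0.24, are about the same. The blind forecast that C1-C5 would be further along than O6-C2 at the transition state stays open: the calculation does not settle it. Where does the saddle point lie between the two ends? We find that on average the two forming bonds stand at 28% of their change in bond order at the transition state, and this is an early transition state.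

Which partner gives electrons? On the orbital side, the gap from the HOMO of partner B to the LUMO of partner A at B3LYP-D3(BJ)/def2-SVP, 5.3 eV, is smaller than the gap from the HOMO of partner A to the LUMO of partner B at B3LYP-D3(BJ)/def2-SVP, 7.0 eV. At the saddle point itself, partner A has taken up 0.06 e of charge at the transition state.

Only now the height. As a convention, energies are given in electronic energy at ωB97M-V/def2-TZVP//B3LYP-D3(BJ)/def2-SVP in the gas phase, unless something else is named, and a barrier is counted from the separated molecules. The climb comes out as a barrier in electronic energy above the separated molecules at ωB97M-V/def2-TZVP//B3LYP-D3(BJ)/def2-SVP in the gas phase that comes to 14.9 kcal/mol. As to that number, the blind forecast of 14.0 kcal/mol for the barrier in electronic energy above the separated molecules at ωB97M-V/def2-TZVP//B3LYP-D3(BJ)/def2-SVP in the gas phase lies 0.9 kcal/mol under the calculated value and counts as a hit. What does the bending cost each partner? Here the electronic distortion energy of partner A at B3LYP-D3(BJ)/def2-SVP in the gas phase, 21.2 kcal/mol, is larger than that of partner B, 5.4 kcal/mol. And where does the step end? The ring closure finishes with a reaction energy in electronic energy between the separate, relaxed molecules of the two sides at ωB97M-V/def2-TZVP//B3LYP-D3(BJ)/def2-SVP in the gas phase that comes to -45.1 kcal/mol.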